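Let us write up the step and read the bonds off it: `CO/[CH:4]=[CH:9]/[CH:1]=[CH2:5].C1CC1[CH:7]=[S:3]>>CO[C@H:4]1[CH:9]=[CH:1][CH2:5][C@@H:7](C2CC2)[S:3]1`. C5-C7 forms and C4-S3 forms, and these are the two new bonds. The drawn double bonds change as well: C7-S3 drops to a single bond, C5-C1 drops to a single bond, C9-C4 drops to a single bond, and C1-C9 rises to a double bond. The methoxy group stands on C4 and the cyclopropyl group on C7. S3 and C7 come from one partner; C4, C9, C1 and C5 come from the other. The ring of the product holds six atoms, with S3 between C4 and C7. The saddle point we are discussing is the endo one, with cyclopropyl as the reference group, and its reacting atoms form a ring of six.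

The step drawn here, read from left to right, is a hetero-Diels-Alder reaction of a diene with a thiocarbonyl compound.

We have three questions for the board. How high is the barrier? From what starting point do we count it? And how does the number move when we change the method on the same structures? We need a convention before the first number. Unless something else is named, barriers are counted from the separated molecules and given in electronic energy, in the gas phase, at ωB97M-V/def2-TZVP//B3LYP-D3(BJ)/def2-SVP. For this saddle point the calculation gives a 9.8 kcal/mol barrier at ωB97M-V/def2-TZVP//B3LYP-D3(BJ)/def2-SVP in the gas phase, in electronic energy, above the separated molecules.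

A second starting point gives us a 10.7 kcal/mol barrier at ωB97M-V/def2-TZVP//B3LYP-D3(BJ)/def2-SVP in the gas phase, in electronic energy, above the complex of the two partners. How far apart do the two starting points lie? Counted from the complex of the two partners the barrier in electronic energy at B3LYP-D3(BJ)/def2-SVP in the gas phase is 3.2 kcal/mol higher than counted from the separated molecules. The depth of the complex is no sharp number here: in a double-zeta basis close partners borrow each other's basis functions, and that lowers both the complex and the transition state by a few kcal/mol against the separated molecules.

Now we leave the structures alone and change only the method behind the energy. What does each method give? One set of structures, the saddle point and the minima on both sides as optimised at B3LYP-D3(BJ)/def2-SVP, gives a barrier in electronic energy above the separated molecules in the gas phase of 3.6 kcal/mol at B3LYP-D3(BJ)/def2-SVP, 13.5 kcal/mol at B3LYP/6-31G(d), 6.9 kcal/mol at M06-2X/6-31G(d), 9.5 kcal/mol at M06-2X/def2-TZVP and 9.8 kcal/mol at ωB97M-V/def2-TZVP. We write the shifts next to that line, each against the method that made the geometries. To begin, set against B3LYP-D3(BJ)/def2-SVP, B3LYP/6-31G(d)//B3LYP-D3(BJ)/def2-SVP raises the barrier, counted from the separated molecules, by 9.9 kcal/mol; both barriers are in electronic energy in the gas phase. Next, set against B3LYP-D3(BJ)/def2-SVP, M06-2X/6-31G(d)//B3LYP-D3(BJ)/def2-SVP raises the barrier, counted from the separated molecules, by 3.3 kcal/mol; both barriers are in electronic energy in the gas phase. Finally, set against B3LYP-D3(BJ)/def2-SVP, M06-2X/def2-TZVP//B3LYP-D3(BJ)/def2-SVP raises the barrier, counted from the separated molecules, by 5.9 kcal/mol; both barriers are in electronic energy in the gas phase.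

Where does the step lead? It ends in the ring `CO[C@H]1C=CC[C@@H](C2CC2)S1`. The path has a -34.2 kcal/mol reaction energy at ωB97M-V/def2-TZVP//B3LYP-D3(BJ)/def2-SVP in the gas phase, in electronic energy, between the minima at the two ends of the path. It also has a -29.9 kcal/mol reaction energy at B3LYP-D3(BJ)/def2-SVP in the gas phase, in electronic energy, between the minima at the two ends of the path.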